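On the left of `O=C(C(F)(F)F)[C@@H:5]1[CH2:8][C@@H:3]2[CH:1]=[CH:4][C@H:9]1[CH:7]=[CH:11]2>>O=C(C(F)(F)F)[CH:5]=[CH2:8].[cH:3]1[cH:1][cH:4][cH:9][cH:7][cH:11]1`, C5 carries a trifluoroacetyl group and one hydrogen, and its neighbour C8 is a methylene carbon. The step drawn here, read from left to right, is a retro-Diels-Alder loss of an alkene from a bicyclooctadiene to an arene. The reactant `O=C([C@@H:5]1[CH2:8][C@H:3]2[CH:11]=[CH:7][C@@H:9]1[CH:4]=[CH:1]2)C(F)(F)F` is a bicyclic ketone in which C3 and C9 are the bridgehead carbons, each with one hydrogen, and three bridges join them. One bridge is the saturated pair C8 and C5; the other two hold the double bonds C1-C4 and C7-C11. On the product side stand two separate molecules. The alkene `[CH2:8]=[CH:5]C(=O)C(F)(F)F` is a vinyl ketone with the trifluoroacetyl group on C5, one hydrogen on C5 and two on C8. The arene `[cH:3]1[cH:1][cH:4][cH:9][cH:7][cH:11]1` is benzene, built from C3, C1, C4, C9, C7 and C11, each with one hydrogen. Two bonds break, C3-C8 and C9-C5, and these are the links between the saturated bridge and the bridgeheads. C5-C8 rises to a double bond. C3-C1, C3-C11, C4-C9 and C9-C7, drawn single in the reactant, gain double-bond character as bonds of the benzene ring, and C1-C4 and C7-C11, drawn double in the reactant, are ring bonds of benzene as well. C3, C5 and C9 are stereocentres in the reactant as drawn; neither product has a stereocentre. Only the level of the energy changes: the geometries are those of B3LYP-D3(BJ)/def2-SVP; electronic energies in the gas phase are used throughout; a reaction energy is the difference between the separate, relaxed molecules of the two sides. The reaction energy of this step is -3.9 kcal/mol at M06-2X/def2-TZVP, -0.7 kcal/mol at ωB97M-V/def2-TZVP: a shift of +3.2 kcal/mol. Within the class, over 149 counted steps, the same change of level shifts the reaction energy by +3.3 kcal/mol in the median, by +2.9 kcal/mol to +3.8 kcal/mol in eight of ten; this step, one of those counted, lies inside that span. For a further step of this class, the reaction energy at ωB97M-V/def2-TZVP is estimated as the one at M06-2X/def2-TZVP plus 3.3 kcal/mol, give or take 0.5 kcal/mol, that span's farthest reach from its median; it is the shift's spread that the margin measures: how near either level comes to the true value is another matter. On this step: -3.9 kcal/mol plus 3.3 kcal/mol gives -0.6 kcal/mol; at ωB97M-V/def2-TZVP the calculation gives -0.7 kcal/mol; 0.1 kcal/mol apart, inside the margin.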